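`c1ccc([C:8]2=[CH:3][CH2:1]C[CH2:7]2)cc1`

The bonds C1-H1 and H7-C7 break and the new bond H7-H1 forms as `[CH:3]1=[C:8](c2ccccc2)[CH2:7]C[CH2:1]1` gives `[CH:1]1=[CH:3][C:8](c2ccccc2)=[CH:7]C1` and `[H][H]`. The reactant contains a five-membered carbon ring that carries a phenyl group. The phenyl group stands on C8, and the one drawn double bond of the ring joins C8 to C3. C1 and C7 each give up one hydrogen, and in the ring they are linked on one side by a methylene group and on the other by C3 and C8. C7-C8 rises to a double bond, C3-C1 rises to a double bond, and C8-C3 drops to a single bond.

How high is the saddle point that connects these structures? And which quantity is meant when the barrier of this step is quoted?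

As the convention for this discussion, barriers are counted from the reactant at its lowest located minimum; unless something else is named they are given in electronic energy, in the gas phase, at ωB97M-V/def2-TZVP//B3LYP-D3(BJ)/def2-SVP. The calculation assigns the step a 64.4 kcal/mol barrier in electronic energy above the reactant at its lowest located minimum at ωB97M-V/def2-TZVP//B3LYP-D3(BJ)/def2-SVP in the gas phase. This figure belongs to the potential energy surface alone.

Vibrations enter with the zero-point energy. Going from electronic energy to electronic energy with zero-point energy at B3LYP-D3(BJ)/def2-SVP in the gas phase lowers the barrier, counted from the reactant at its lowest located minimum, by 5.1 kcal/mol. The corresponding figure for the step is a 59.3 kcal/mol barrier in electronic energy with zero-point energy above the reactant at its lowest located minimum at ωB97M-V/def2-TZVP//B3LYP-D3(BJ)/def2-SVP in the gas phase. Thermal terms then lead to the enthalpy, for which the step has a 59.0 kcal/mol barrier in enthalpy above the reactant at its lowest located minimum at ωB97M-V/def2-TZVP//B3LYP-D3(BJ)/def2-SVP in the gas phase.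

What does the step require in free energy? The free energy of activation is the difference in free energy between the saddle point and the starting minimum, the quantity from which a rate constant is derived. With all vibrations taken as harmonic, the step presents a 59.7 kcal/mol barrier in free energy (harmonic, 1 atm) above the reactant at its lowest located minimum at ωB97M-V/def2-TZVP//B3LYP-D3(BJ)/def2-SVP in the gas phase.

Does the treatment of the low modes move that figure? The treatment after Grimme gives a 59.7 kcal/mol barrier in free energy (low modes after Grimme, 1 atm) above the reactant at its lowest located minimum at ωB97M-V/def2-TZVP//B3LYP-D3(BJ)/def2-SVP in the gas phase.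

And the standard state? The remaining choice replaces the pressure-based reference with a concentration-based one. For the harmonic treatment, the step then carries a 59.7 kcal/mol barrier in free energy (harmonic, 1 M) above the reactant at its lowest located minimum at ωB97M-V/def2-TZVP//B3LYP-D3(BJ)/def2-SVP in the gas phase. With the low modes after Grimme, the final entry for the step is a 59.7 kcal/mol barrier in free energy (low modes after Grimme, 1 M) above the reactant at its lowest located minimum at ωB97M-V/def2-TZVP//B3LYP-D3(BJ)/def2-SVP in the gas phase.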